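`CC[C:2]#[N+:1][O-:7].C/[CH:4]=[CH:3]/C(F)(F)F`

Let us take this slowly at the board. We begin with the ring of five reacting atoms: C2, N1 and O7 come from one partner, C3 and C4 from the other. We write the reaction out in full: `CC[C:2]#[N+:1][O-:7].C/[CH:4]=[CH:3]/C(F)(F)F>>CC[C:2]1=[N:1][O:7][C@H:3](C(F)(F)F)[C@H:4]1C`. The step drawn here, read from left to right, is a 1,3-dipolar cycloaddition of a nitrile oxide to an alkene. Whenever we talk about bonds from here on, bond orders are Wiberg bond orders in the IAO basis and charges are IAO charges.

Let us read the left side. In `CC[C:2]#[N+:1][O-:7]` the chain runs from the ethyl group on C2 through N1 to O7; C2 and N1 are joined by a triple bond as drawn, N1 carries a formal positive charge and O7 a formal negative charge. In `C/[CH:4]=[CH:3]/C(F)(F)F` C3 and C4 share the double bond; C3 carries the trifluoromethyl group, C4 carries the methyl group, and these two groups stand trans across that double bond as drawn.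

Now we turn to the right side. There `CC[C:2]1=[N:1][O:7][C@H:3](C(F)(F)F)[C@H:4]1C` is a five-membered ring holding one oxygen and one nitrogen next to each other. Two bonds form, C2-C4 and O7-C3, and these close the ring. C4-C3 drops to a single bond. C2-N1 is drawn double on this side, with the ethyl group still on C2. So C2 ends up bonded to the carbon with the methyl group, and O7 to the carbon with the trifluoromethyl group.

For the heights we put on the board, unless something else is named, an energy here is an electronic energy at B3LYP-D3(BJ)/def2-SVP in the gas phase and a barrier is counted from the complex of the two partners. How long are C2-C4 and O7-C3 on the climb, and how high does the energy stand there? 24% into the stretch of the path in which the bonds change, the electronic energy at B3LYP-D3(BJ)/def2-SVP in the gas phase stands at 17.5 kcal/mol above the complex of the two partners; C2-C4 is 2.29 Å long (bond order 0.20), O7-C3 is 2.38 Å long (0.15).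

Where does the transition state lie? The transition state comes at 34% of the stretch of the path in which the bonds change. Judged by how far the bond changes have come at the transition state, 28% on average (under 40% early, over 60% late), the transition state is early; the per cent of the stretch says where it lies on the way, which is another measure. The path runs in one stage.

How high is that transition state? The calculation puts the climb at a barrier of 18.6 kcal/mol in electronic energy above the complex of the two partners at B3LYP-D3(BJ)/def2-SVP in the gas phase. Right beside it on the board goes a barrier of 20.8 kcal/mol in electronic energy above the complex of the two partners at ωB97M-V/def2-TZVP//B3LYP-D3(BJ)/def2-SVP in the gas phase.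

Now we go to the other side of the transition state and read C2-C4 and O7-C3 once more. 98% into the stretch of the path in which the bonds change, the electronic energy at B3LYP-D3(BJ)/def2-SVP in the gas phase stands at 22.8 kcal/mol below the complex of the two partners; C2-C4 is 1.55 Å long (bond order 0.95), O7-C3 is 1.61 Å long (0.85). The point at 98% of that stretch is not the path's end: its energy stands 10.4 kcal/mol above the minimum at the product end of the path. The calculation finds a -33.2 kcal/mol reaction energy in electronic energy between the minima at the two ends of the path at B3LYP-D3(BJ)/def2-SVP in the gas phase. B3LYP-D3(BJ)/def2-SVP puts this step's reaction energy too high: on the same geometries ωB97M-V/def2-TZVP gives -42.0 kcal/mol.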